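Read as drawn, the reaction `O=c1o[cH:8][cH:3][cH:2][cH:9]1.COC(=O)[C:7](OC(C)=O)=[CH2:4]>>COC(=O)[C@@:7]1(OC(C)=O)[C@@H:8]2OC(=O)[C@@H:9]([CH:2]=[CH:3]2)[CH2:4]1` carries a methyl ester group and an acetoxy group on one alkene carbon, and the lactone linkage of the pyrone lies beside two ring carbons. As drawn, from left to right, this step is a Diels-Alder reaction of a 2-pyrone with an alkene.

The pyrone `O=c1[cH:9][cH:2][cH:3][cH:8]o1` is a six-membered ring of five carbons and one oxygen, and its carbonyl carbon stands between the ring oxygen and C9. C8 is bonded to the ring oxygen and C9 to the carbonyl carbon. C2 and C3 link these two positions along the other side of the ring, and each of the four carbons C8, C3, C2 and C9 carries one hydrogen. The alkene `[CH2:4]=[C:7](OC(C)=O)C(=O)OC` has two different ends as drawn: C4 is a methylene end with two hydrogens, and C7 carries no hydrogen and bears the methyl ester group through its carbonyl carbon and the acetoxy group through oxygen.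

Two bonds form in this step, C9-C4 and C8-C7. The methylene end of the alkene joins the pyrone carbon beside the carbonyl carbon, and the substituted alkene carbon joins the pyrone carbon beside the ring oxygen. C4-C7, C9-C2 and C3-C8 each drop to a single bond, and C2-C3 rises to a double bond. The product holds a new six-membered carbocycle of C9, C2, C3, C8, C7 and C4, with the lactone linkage now bridging C8 and C9. C7 is a quaternary carbon that keeps both of its groups.

Electronic energies in the gas phase, barriers from the separated molecules; both levels on geometries from B3LYP-D3(BJ)/def2-SVP. The barrier of this step: 24.9 kcal/mol at B3LYP/def2-SVP; 13.7 kcal/mol at B3LYP-D3(BJ)/def2-SVP; the move, -11.2 kcal/mol. That move has a median of -12.5 kcal/mol in its class (31 steps computed alike) and runs from -13.8 kcal/mol to -11.2 kcal/mol in eight of ten: this step lies at the upper edge of that span. A next step of this class computed alike: its barrier at B3LYP/def2-SVP plus the class's median, give or take 1.3 kcal/mol, is what to expect at B3LYP-D3(BJ)/def2-SVP: it held in eight of ten or more of these steps. For this step too the sum came within the allowance: 12.4 kcal/mol, 1.3 kcal/mol from its barrier at B3LYP-D3(BJ)/def2-SVP.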